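At the reactant end of the path, before any bond has started to change, there is one molecule: a five-membered ring that holds a ketone and one carbon-carbon double bond. The whole step as drawn is `C[C@H:2]1[CH:5]=[C:9](c2ccc([N+](=O)[O-])cc2)[CH2:8][C:1]1=[O:3]>>C/[CH:2]=[CH:5]/[C:9](c1ccc([N+](=O)[O-])cc1)=[CH2:8].[C-:1]#[O+:3]`.

As drawn, from left to right, this step is a cheletropic loss of carbon monoxide from a cyclic ketone to a diene.

Which atoms make up the ring? Walking round from the carbonyl carbon C1, the ring runs through C2, C5, C9 and C8 and back to C1. O3 is double-bonded to C1 and stands outside the ring. C1 bears no hydrogen; its three neighbours are C2, C8 and O3.

What sits on the other ring atoms? C2 carries a methyl group and one hydrogen, and it is a stereocentre as drawn. C5 carries one hydrogen. C9 carries a phenyl ring with a nitro group para to the bond to C9. C8 is a methylene carbon with two hydrogens. So C1 has a methyl-bearing carbon on one side and a methylene on the other, and the aryl group stands on the ring double bond, on the carbon next to C8.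

Which bonds break? There are two, C2-C1 and C8-C1, the two bonds that tie the carbonyl carbon into the ring. Once they are gone, C1 and O3 leave as one molecule, and the four remaining ring carbons are an open chain. No bond forms between atoms that were unbonded in the reactant.

What becomes of the bonds that remain? C2-C5 rises to a double bond. C9-C8 rises to a double bond. C5-C9 drops to a single bond. The one double bond of the ring has thus given way to two double bonds, one on each side of C5-C9. C1-O3, a double bond as drawn in the ketone, is a triple bond as drawn in carbon monoxide, with a negative formal charge on C1 and a positive one on O3.

Where do the groups end up? In the diene, C2 is a chain end that carries the methyl group and one hydrogen, and its double bond to C5 is drawn trans. C2 is no longer a stereocentre. The nitro-substituted phenyl ring stays on C9, an inner carbon of the diene, and C8 is a terminal methylene.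

A bond's progress is the share made of its change in Wiberg bond order from end to end of the path; the energies, electronic, in the gas phase, at B3LYP-D3(BJ)/def2-SVP, count from the minimum at the reactant end of the path. This step's barrier is 52.4 kcal/mol and its reaction energy +28.2 kcal/mol. The saddle point has C2-C1 at 2.20 Å (bond order 0.35) and C8-C1 at 2.05 Å (bond order 0.45).

On the mean the two breaking bonds have come 58% of their way at the saddle point; the 333 steps of its class computed alike show a median of 58%, eight of ten between 56% and 60%: this step lies inside that span. Cut in two at their median reaction energy, +28.4 kcal/mol, these steps stand so: the less uphill half has its saddle points at a median of 57%, the other half at 58%: within a point of each other: in this class the two halves do not part; this step is of the less uphill half. Its class beside two others computed alike, in the order of their median reaction energies; each gives that median and the median of how far the bonds have come at the saddle points: a 1,3-dipolar cycloaddition of a nitrile imine to an alkyne, 149 steps: -107.9 kcal/mol, 15%; a loss of carbon dioxide from a beta-lactone ([2+2] cycloreversion to an alkene), 142 steps: -14.7 kcal/mol, 59%; this step's class, 333 steps: +28.4 kcal/mol, 58%. Within 2 points of the median of this step's class: there lie eight of ten or more of its steps, and so much a next step of the class has to allow for. With the geometries unchanged, a better level, ωB97M-V/def2-TZVP, gives this step a reaction energy of +23.5 kcal/mol. At ωB97M-V/def2-TZVP the median reaction energy for this step's class would be about +24 kcal/mol in place of +28.4 kcal/mol.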